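What has to be made and what has to be broken in `C/[C:2]([N:7]=[N+:1]=[N-:5])=[N:9]\C1CCCC1>>C[c:2]1[n:7][n:1][n:5][n:9]1C1CCCC1`? N9-N5 forms, and it is the only bond drawn as new. Nothing is drawn as breaking. C2-N7 gains double-bond character by the computed bond orders, while the computed orders of N9-C2 and N1-N5 go down. The methyl group stands on C2 and the cyclopentyl group on N9. The new ring of the product has five atoms, one carbon and four nitrogens.

As drawn, from left to right, this step is an azide-tetrazole ring closure.

The saddle point and the minima on both sides were optimised at B3LYP-D3(BJ)/def2-SVP, and every other level named below is a single point on those geometries. Three things have to be known. How high is the barrier at the level of the geometry? What does each other level give for it? How far does each of those numbers lie from the first one?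

What follows is electronic energy at B3LYP-D3(BJ)/def2-SVP in the gas phase wherever nothing else is named, with each barrier counted from the reactant at its lowest located minimum.

Start with the barrier, since everything else is counted against it. The calculation finds a barrier of 12.8 kcal/mol in electronic energy above the reactant at its lowest located minimum at B3LYP-D3(BJ)/def2-SVP in the gas phase. What separates the two ends of the step? Here the answer is a -17.6 kcal/mol reaction energy in electronic energy between the separate, relaxed molecules of the two sides at B3LYP-D3(BJ)/def2-SVP in the gas phase.

A sceptic now keeps the basis set and changes the functional. What stands for the barrier then? On those geometries the calculation arrives at a barrier of 14.1 kcal/mol in electronic energy above the reactant at its lowest located minimum at B3LYP/def2-SVP//B3LYP-D3(BJ)/def2-SVP in the gas phase. For the two ends of the step, the same geometries yield a -16.0 kcal/mol reaction energy in electronic energy between the separate, relaxed molecules of the two sides at B3LYP/def2-SVP//B3LYP-D3(BJ)/def2-SVP in the gas phase. And the size of the shift? In electronic energy in the gas phase, the change from B3LYP-D3(BJ)/def2-SVP to B3LYP/def2-SVP//B3LYP-D3(BJ)/def2-SVP raises the barrier, counted from the reactant at its lowest located minimum, by 1.3 kcal/mol.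

Next the basis set changes, and the structures stay as they were. What do those geometries give now? They come to a barrier of 11.0 kcal/mol in electronic energy above the reactant at its lowest located minimum at B3LYP-D3(BJ)/6-31G(d)//B3LYP-D3(BJ)/def2-SVP in the gas phase, and the two ends stand at a -20.6 kcal/mol reaction energy in electronic energy between the separate, relaxed molecules of the two sides at B3LYP-D3(BJ)/6-31G(d)//B3LYP-D3(BJ)/def2-SVP in the gas phase. Again the shift has to be stated: in electronic energy in the gas phase, the change from B3LYP-D3(BJ)/def2-SVP to B3LYP-D3(BJ)/6-31G(d)//B3LYP-D3(BJ)/def2-SVP lowers the barrier, counted from the reactant at its lowest located minimum, by 1.8 kcal/mol.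

Does another functional on that basis set give a new number? The calculation has a barrier of 14.1 kcal/mol in electronic energy above the reactant at its lowest located minimum at M06-2X/6-31G(d)//B3LYP-D3(BJ)/def2-SVP in the gas phase. Between the two ends it has a -24.9 kcal/mol reaction energy in electronic energy between the separate, relaxed molecules of the two sides at M06-2X/6-31G(d)//B3LYP-D3(BJ)/def2-SVP in the gas phase. Here, in electronic energy in the gas phase, the change from B3LYP-D3(BJ)/def2-SVP to M06-2X/6-31G(d)//B3LYP-D3(BJ)/def2-SVP raises the barrier, counted from the reactant at its lowest located minimum, by 1.3 kcal/mol.

One level remains, with its own functional and its own basis set. What does it give on these structures? On the same geometries the answer is a barrier of 14.7 kcal/mol in electronic energy above the reactant at its lowest located minimum at ωB97X-D/def2-TZVP//B3LYP-D3(BJ)/def2-SVP in the gas phase. Its figure for the two ends is a -21.8 kcal/mol reaction energy in electronic energy between the separate, relaxed molecules of the two sides at ωB97X-D/def2-TZVP//B3LYP-D3(BJ)/def2-SVP in the gas phase. The last shift to ask about is this one: in electronic energy in the gas phase, the change from B3LYP-D3(BJ)/def2-SVP to ωB97X-D/def2-TZVP//B3LYP-D3(BJ)/def2-SVP raises the barrier, counted from the reactant at its lowest located minimum, by 1.9 kcal/mol.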